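The hydroxymethyl member: `O=C1CC[N+:3](=[CH2:4])[N-:5]1.C[C:1](CO)=[CH2:2]>>C[C@@:1]1(CO)[N:5]2C(=O)CC[N:3]2[CH2:4][CH2:2]1`

The methoxy member: `O=C1CC[N+:3](=[CH2:4])[N-:5]1.CO[C:1](C)=[CH2:2]>>CO[C@@:1]1(C)[N:5]2C(=O)CC[N:3]2[CH2:4][CH2:2]1`

The pair shown is made of two reactions of a single class: each time, from left to right as drawn, a 1,3-dipolar cycloaddition of an azomethine imine to an alkene.

One group separates the two structures: the hydroxymethyl group of the hydroxymethyl member is replaced by a methoxy group in the methoxy member. The left-hand side of each reaction holds the same azomethine imine, a five-membered ring with a carbonyl group and two neighbouring nitrogens, and a methylene group outside the ring. N3 carries the positive charge and a double bond to the methylene carbon, C4, while N5 carries the negative charge. Its partner on the left-hand side is an alkene with a double bond between C1 and C2. C2 is a bare methylene end, and C1 bears a methyl group and the varied group. The right-hand side of each reaction is one uncharged molecule with two five-membered rings sharing a nitrogen-nitrogen bond. Two bonds form, C4-C2 and N5-C1. C4-N3 drops to a single bond, and C2-C1 drops to a single bond. The varied group sits on C1 on both sides, directly on an atom whose bonds change. In the methoxy member, its oxygen is attached to C1; in the hydroxymethyl member, a methylene carbon stands between C1 and the oxygen.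

The four numbers rest on the structures optimised at B3LYP-D3(BJ)/def2-SVP; one definition serves both members: right-hand side less left-hand side, taken between the separate, relaxed molecules of the two sides; a difference of 1.0 kcal/mol or less is too close to call; above that, the lower reaction energy is the more negative or less positive one; the reaction energies compared are electronic ones, for the gas phase.

For the reaction energy at B3LYP/def2-SVP the calculation returns -42.5 kcal/mol for the hydroxymethyl member and -32.6 kcal/mol for the methoxy member: a difference of 9.9 kcal/mol, and the hydroxymethyl member lies lower.

At B3LYP-D3(BJ)/def2-SVP the hydroxymethyl member shows a reaction energy of -51.6 kcal/mol, the methoxy member one of -41.2 kcal/mol; the difference comes to 10.4 kcal/mol, and the lower value belongs to the hydroxymethyl member.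

The methoxy member's reaction energy less the hydroxymethyl member's equals the energy of an exchange on paper, in which the methoxy member's reaction runs forwards and the hydroxymethyl member's backwards.

From B3LYP/def2-SVP to B3LYP-D3(BJ)/def2-SVP, -9.1 kcal/mol is the shift of the hydroxymethyl member's reaction energy and -8.6 kcal/mol that of the methoxy member's: the difference goes from +9.9 kcal/mol to +10.4 kcal/mol, a change of 0.5 kcal/mol.

Within the class (288 counted pairs from 303 reactions), this change of level shifts a reaction energy by 8.4 kcal/mol and the difference within a pair by 0.7 kcal/mol, median sizes; in eight pairs out of ten the difference changes by at most 1.4 kcal/mol; a lower member is named at B3LYP/def2-SVP in 199 pairs; at B3LYP-D3(BJ)/def2-SVP that member stays lower in 174, gives way in 2, and the call is too close in 23; this pair is one of the pairs counted for the class.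

For one more pair from the class, no correction is applied: the difference at B3LYP/def2-SVP is taken over at B3LYP-D3(BJ)/def2-SVP, and eight times out of ten that misses by 1.4 kcal/mol or less; the lower member stays the lower in 174 of 199 pairs that can be ranked; for a single reaction energy the median shift is 8.4 kcal/mol: at least twice a difference's 0.7 kcal/mol; what is measured is the change of level, not the error of either level.

Held against that rule, this pair's difference changes by 0.5 kcal/mol, within the rule's 1.4 kcal/mol; at B3LYP/def2-SVP as at B3LYP-D3(BJ)/def2-SVP, the lower reaction energy belongs to the hydroxymethyl member.

How often such an estimate holds was counted on some computed cases of the class; for further cases it may hold less often.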